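The bonds to be made and broken are named by the atom labels in `CO[C:7]1=[C:8](c2ccncc2)[CH2:4][N:9]=[N:5][CH2:3]1>>CO[C:7]([C:8](c1ccncc1)=[CH2:4])=[CH2:3].[N:9]#[N:5]`. As drawn, from left to right, this step is a retro-Diels-Alder loss of dinitrogen from a 3,6-dihydropyridazine to a diene.

The reactant is a six-membered ring of four carbons and two nitrogens, read round as C7, C8, C4, N9, N5, C3. N9 and N5 are neighbours joined by a double bond, and each carries one ring methylene: C4 on N9, C3 on N5. The other two ring atoms, C7 and C8, share the ring's carbon-carbon double bond, and they complete the ring through their bonds to C3 and C4 respectively. C7 bears a methoxy group through its oxygen. C8 bears a pyridine ring, joined through the ring carbon para to the pyridine nitrogen. C3 and C4 carry two hydrogens each and no other substituent, and N9 and N5 carry no substituent at all. The molecule is neutral, with no formal charge on any atom.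

Two bonds break: C4-N9 and C3-N5, the two carbon-nitrogen single bonds of the ring. The remaining changes are changes of order on bonds already present. C4-C8 rises to a double bond, and C7-C3 rises to a double bond. C8-C7 drops to a single bond. The N5-N9 double bond becomes a triple bond. What is new is a pair of separate molecules: dinitrogen and an open chain of four carbons, C3, C7, C8, C4, with two methylene ends, the methoxy group on C7 and the pyridine ring on C8.

Counted from the reactant at its lowest located minimum: electronic energies, gas phase, geometries from B3LYP-D3(BJ)/def2-SVP throughout. From B3LYP-D3(BJ)/def2-SVP to ωB97M-V/def2-TZVP this step's barrier goes from 10.0 kcal/mol to 12.6 kcal/mol: by +2.6 kcal/mol. In its class, 326 steps computed alike, the same change comes to +3.3 kcal/mol in the median and to between +2.5 kcal/mol and +4.4 kcal/mol in eight of ten: this step lies inside that span. The barrier at B3LYP-D3(BJ)/def2-SVP with the class's median added came within 1.1 kcal/mol of the barrier at ωB97M-V/def2-TZVP in eight of ten or more of these steps: allow for as much on a next step of the class. On this step itself 10.0 kcal/mol with the median added gives 13.3 kcal/mol, 0.7 kcal/mol from the 12.6 kcal/mol at ωB97M-V/def2-TZVP: within that allowance.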